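We have two molecules on the board, and we begin with what sits where. The first is `O=C(C(F)(F)F)[C:4]#[N+:3][S-:1]`. Reading along its chain, S1 is the end atom and carries the formal negative charge, N3 next to it carries the formal positive charge, and C4 is joined to N3 by a triple bond. On C4 sits a carbonyl group, and that carbonyl carbon bears a trifluoromethyl group. The second molecule is `C[C:9](C)=[CH:7]CC#N`. Its double bond runs between C7 and C9. C9 carries two methyl groups. C7 carries one hydrogen and a methylene group that bears the cyano group.

The whole step as drawn is `O=C(C(F)(F)F)[C:4]#[N+:3][S-:1].C[C:9](C)=[CH:7]CC#N>>C[C:9]1(C)[S:1][N:3]=[C:4](C(=O)C(F)(F)F)[C@H:7]1CC#N`. As drawn, from left to right, this step is a 1,3-dipolar cycloaddition of a nitrile sulfide to an alkene.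

Let us read around the product as drawn. S1 is now joined to C9, C4 is joined to C7, and N3 still links S1 and C4. The product has a five-membered ring. The two methyl groups stay on C9, and the methylene group stays on C7. Two bonds form, C4-C7 and S1-C9. C7-C9 drops to a single bond. C4-N3 is drawn triple on the left and double on the right.

Before we walk along the path, we should fix our terms. For the energies, energies are given in electronic energy at B3LYP-D3(BJ)/def2-SVP in the gas phase, unless something else is named, and a barrier is counted from the complex of the two partners. For the bonds, charges are IAO charges and bond orders are Wiberg bond orders in the IAO basis.

Now we keep our eyes on C4 and C7, and on S1 and C9. 25% into the stretch of the path in which the bonds change, the electronic energy at B3LYP-D3(BJ)/def2-SVP in the gas phase stands at 11.3 kcal/mol above the complex of the two partners; C4-C7 is 2.22 Å long (bond order 0.27), S1-C9 is 3.06 Å long (0.16).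

Where does the transition state lie? The transition state comes at 26% of the stretch of the path in which the bonds change. Judged by how far the bond changes have come, the transition state is early.

How high is the barrier at that saddle point? The calculation gives an 11.2 kcal/mol barrier in electronic energy above the complex of the two partners at B3LYP-D3(BJ)/def2-SVP in the gas phase. Right beside it stands a 14.4 kcal/mol barrier in electronic energy above the complex of the two partners at ωB97M-V/def2-TZVP//B3LYP-D3(BJ)/def2-SVP in the gas phase.

The path has a single stage.

Next we go back to the same four atoms, C4 and C7, S1 and C9. 74% into the stretch of the path in which the bonds change, the electronic energy at B3LYP-D3(BJ)/def2-SVP in the gas phase stands at 15.0 kcal/mol below the complex of the two partners; C4-C7 is 1.58 Å long (bond order 0.92), S1-C9 is 2.52 Å long (0.66).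

At 74% of that stretch the path is not yet at its end: the energy there lies 23.6 kcal/mol above the minimum at the product end of the path. The step as a whole comes out with a reaction energy of -38.6 kcal/mol in electronic energy between the minima at the two ends of the path at B3LYP-D3(BJ)/def2-SVP in the gas phase. B3LYP-D3(BJ)/def2-SVP puts this step's reaction energy too high: on the same geometries ωB97M-V/def2-TZVP gives -50.0 kcal/mol.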